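`FC(F)[C:6]#[N+:4][CH2-:9].CCC[C:1]#[N:7]`

Let us begin with what both reactions share. One partner is `CCC[C:1]#[N:7]` in each, and its C1 and N7 are the atoms that react. The other partner always has a chain running from C6 through N4 to a methylene end, C9. We draw the difluoromethyl reaction on the board: `FC(F)[C:6]#[N+:4][CH2-:9].CCC[C:1]#[N:7]>>CCC[C:1]1=[N:7][CH2:9][N:4]=[C:6]1C(F)F`. Two bonds form, C6-C1 and C9-N7. The product, `CCCC1=NCN=C1C(F)F`, holds a five-membered ring.

Now the one change. The difluoromethyl partner is `[CH2-:9][N+:4]#[C:6]C(F)F`, and the isopropyl partner is `[CH2-:9][N+:4]#[C:6]C(C)C`. The group that differs is attached directly to C6, and C6 gains a new bond, C6-C1. C9 is two bonds from C6, through N4, and it gains the other new bond, C9-N7. Everything else on the board stays as it was.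

That leaves us with some open questions. How high is the barrier in each member? Does swapping the group on C6 touch only the bond at C6, or does C9-N7 register it too? And where does each path end?

We need a convention for the energies. The level is ωB97M-V/def2-TZVP//B3LYP-D3(BJ)/def2-SVP in the gas phase, the energies are given in electronic energy and a barrier is counted from the complex of the two partners, unless something else is named. With that agreed, we can take the barrier: going from the isopropyl member to the difluoromethyl member raises the barrier in electronic energy above the complex of the two partners at ωB97M-V/def2-TZVP//B3LYP-D3(BJ)/def2-SVP in the gas phase by 1.3 kcal/mol, from 14.5 kcal/mol to 15.8 kcal/mol.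

Next we look at the two transition states, and here we also need a convention for the bonds. The bond orders are of Wiberg's kind, in the IAO basis, at B3LYP-D3(BJ)/def2-SVP. As for their place on the path, the transition state is early in both members.

We take C6-C1, the bond at the carbon that carries the group, and then C9-N7. How far has each come in the two members? The two members are about the same in the mean share of their change in bond order that the two forming bonds have made, the share of its change in bond order that C6-C1 has made and the share of its change in bond order that C9-N7 has made, all at the transition state. Within the difluoromethyl member, at the transition state of the difluoromethyl member, C6-C1 and C9-N7 are about equally far along.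

How evenly do the two new bonds change, member by member? The synchronicity at the transition state of the isopropyl member, 0.85, is smaller than that at the transition state of the difluoromethyl member, 0.91.

Where does each path end, in energy? The reaction energy in electronic energy between the minima at the two ends of the path at ωB97M-V/def2-TZVP//B3LYP-D3(BJ)/def2-SVP in the gas phase for the isopropyl member, -58.2 kcal/mol, and that for the difluoromethyl member, -57.5 kcal/mol, are about the same.

One further pair of barriers belongs on the board beside the ones we have. The isopropyl member shows a barrier for the isopropyl member of 12.9 kcal/mol in electronic energy above the complex of the two partners at B3LYP-D3(BJ)/def2-SVP in the gas phase. The difluoromethyl member shows a barrier for the difluoromethyl member of 15.8 kcal/mol in electronic energy above the complex of the two partners at B3LYP-D3(BJ)/def2-SVP in the gas phase.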